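You ask how high the barrier of this step is, and which of the several numbers on offer deserves that name.

Begin with the drawing: `C[S@:4]([CH2:3][C:6](c1ccc(Cl)cc1)=[CH2:5])=[O:8]>>C[S:4][O:8][CH2:5][C:6](c1ccc(Cl)cc1)=[CH2:3]`. S4 carries a methyl group and O8, and it is bonded to the allylic carbon C3. C3 is joined to C6, and C6 bears the chlorophenyl ring and the terminal methylene carbon C5. C5-O8 forms and C3-S4 breaks in the same step, and the reacting atoms form a ring of five atoms at the transition state. C6-C3 rises to a double bond, C5-C6 drops to a single bond, and S4-O8 drops to a single bond.

The step drawn here, read from left to right, is a [2,3]-sigmatropic rearrangement of an allylic sulfoxide or selenoxide (the Mislow-Evans type).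

From the structures one would expect a pericyclic transition state with a weak bond breaking and a strong bond forming. The forecaster reasoned that the aryl group on C6 would steady the allyl unit somewhat. For the end of the step, the forecaster argued that the polarized sulfur-oxygen bond of the sulfoxide should outweigh the single bond in the product. The forecaster judged that the alkene on each side should count for about the same. The step should therefore be uphill, with the equilibrium on the sulfoxide side.

Now to the energies. The level is ωB97M-V/def2-TZVP//B3LYP-D3(BJ)/def2-SVP in the gas phase, the energies are given in electronic energy and a barrier is counted from the reactant at its lowest located minimum, unless something else is named. For the bare climb, the calculation gives a barrier of 26.5 kcal/mol in electronic energy above the reactant at its lowest located minimum at ωB97M-V/def2-TZVP//B3LYP-D3(BJ)/def2-SVP in the gas phase. The blind forecast of 23.0 kcal/mol for the barrier in electronic energy above the reactant at its lowest located minimum at ωB97M-V/def2-TZVP//B3LYP-D3(BJ)/def2-SVP in the gas phase lies 3.5 kcal/mol under the calculated value.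

Other kinds of energy can be quoted for the same saddle point. The first stop is a barrier of 25.7 kcal/mol in electronic energy with zero-point energy above the reactant at its lowest located minimum at ωB97M-V/def2-TZVP//B3LYP-D3(BJ)/def2-SVP in the gas phase. Thermal corrections then lead to a barrier of 25.4 kcal/mol in enthalpy above the reactant at its lowest located minimum at ωB97M-V/def2-TZVP//B3LYP-D3(BJ)/def2-SVP in the gas phase.

The next quantity is the one that enters the rate of a step: the work it takes to bring the reactant to the transition state at a given temperature and pressure.

Here that quantity appears as a barrier of 26.3 kcal/mol in free energy (harmonic, 1 atm) above the reactant at its lowest located minimum at ωB97M-V/def2-TZVP//B3LYP-D3(BJ)/def2-SVP in the gas phase. Treating the soft vibrations separately yields a barrier of 26.1 kcal/mol in free energy (low modes after Grimme, 1 atm) above the reactant at its lowest located minimum at ωB97M-V/def2-TZVP//B3LYP-D3(BJ)/def2-SVP in the gas phase. The change of standard state appears in two entries, a barrier of 26.3 kcal/mol in free energy (harmonic, 1 M) above the reactant at its lowest located minimum at ωB97M-V/def2-TZVP//B3LYP-D3(BJ)/def2-SVP in the gas phase and a barrier of 26.1 kcal/mol in free energy (low modes after Grimme, 1 M) above the reactant at its lowest located minimum at ωB97M-V/def2-TZVP//B3LYP-D3(BJ)/def2-SVP in the gas phase.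

There remains the question of where the count begins. The end of the path itself offers a starting point, and from there the calculation has a barrier of 26.5 kcal/mol in electronic energy above the minimum at the reactant end of the path at ωB97M-V/def2-TZVP//B3LYP-D3(BJ)/def2-SVP in the gas phase.

Last comes where the step leads. The geometry method alone gives a -10.9 kcal/mol reaction energy in electronic energy between the minima at the two ends of the path at B3LYP-D3(BJ)/def2-SVP in the gas phase. The path has a 0.4 kcal/mol reaction energy in electronic energy between the minima at the two ends of the path at ωB97M-V/def2-TZVP//B3LYP-D3(BJ)/def2-SVP in the gas phase. The two species show a 0.4 kcal/mol reaction energy in electronic energy between the reactant and the product, each at its lowest located minimum at ωB97M-V/def2-TZVP//B3LYP-D3(BJ)/def2-SVP in the gas phase. The blind forecast of 6.0 kcal/mol for the reaction energy in electronic energy between the reactant and the product, each at its lowest located minimum at ωB97M-V/def2-TZVP//B3LYP-D3(BJ)/def2-SVP in the gas phase lies 5.6 kcal/mol over the calculated value.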